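The forecaster saw the structures, the bonds that change, the level, the medium and the question asked; it saw no number of the calculation. Those structures are `[N-:1]=[N+:9]=[O:5].c1cncc(C[C:3]#[CH:2])c1>>c1cncc(C[c:3]2[o:5][n:9][n:1][cH:2]2)c1`. The step drawn here, read from left to right, is a 1,3-dipolar cycloaddition of nitrous oxide to an alkyne. Partner A is `[N-:1]=[N+:9]=[O:5]`, which bears N1, O5 and N9, and partner B is `[CH:2]#[C:3]Cc1cccnc1`, which bears C2 and C3. Partner A is a three-atom chain with N9 at its centre, O5 at one end and N1 at the other. C2 is the alkyne carbon that bears hydrogen, and C3 is the alkyne carbon joined to the methylene group that links to the pyridine ring. The two bonds to form are O5-C3 and N1-C2, and they close a five-membered ring of O5, N9, N1, C2 and C3.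

The forecaster thought partner A a sluggish reaction partner, with frontier orbitals poorly matched to a simple alkyne. It reasoned that the pyridine-bearing methylene group would be electronically inert and would leave the barrier unchanged. The forecaster expected a barrier above the complex that would still include the entropic cost of a tight cyclic transition state. The forecaster reasoned that N1 would be the more nucleophilic end of partner A and that C2 would be the more accessible and more electrophilic alkyne terminus, but this polarity is probably mistaken: in the usual picture the more nucleophilic ends are the oxygen of nitrous oxide and the terminal carbon of such an alkyne. On the forecaster's reasoning, N1-C2 should be considerably shorter than O5-C3 at the transition state, and O5-C3 should lag behind. The forecaster reasoned that such a barrier in a reaction of moderate driving force would place the transition state near the middle of the path, with both new bonds partly formed.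

Turning to the calculation, unless something else is named, an energy here is a free energy (harmonic, 1 M) at ωB97M-V/def2-TZVP on geometries from B3LYP-D3(BJ)/def2-SVP in the gas phase and a barrier is counted from the complex of the two partners. An opening figure for the climb is a barrier that comes to 22.9 kcal/mol in electronic energy above the separated molecules at B3LYP-D3(BJ)/def2-SVP in the gas phase. The figure that carries the comparison is a barrier that comes to 34.3 kcal/mol in free energy (harmonic, 1 M) above the complex of the two partners at ωB97M-V/def2-TZVP//B3LYP-D3(BJ)/def2-SVP in the gas phase. The blind forecast of 33.0 kcal/mol for the barrier in free energy (harmonic, 1 M) above the complex of the two partners at ωB97M-V/def2-TZVP//B3LYP-D3(BJ)/def2-SVP in the gas phase proved 1.3 kcal/mol too low, which counts as a hit.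

The saddle point can also be taken apart into its two partners. The electronic distortion energy of partner B at B3LYP-D3(BJ)/def2-SVP in the gas phase, 9.1 kcal/mol, is smaller than that of partner A, 29.8 kcal/mol. Distortion has its counterpart in an electronic interaction energy of -15.9 kcal/mol between the two distorted partners at the transition state at B3LYP-D3(BJ)/def2-SVP in the gas phase. The closed ring is reached with a reaction energy that comes to -36.8 kcal/mol in free energy (harmonic, 1 M) between the minima at the two ends of the path at ωB97M-V/def2-TZVP//B3LYP-D3(BJ)/def2-SVP in the gas phase.

The geometry speaks next to the two forming bonds, and the optimised structure has an O5-C3 distance of 2.17 Å at the transition state. The forecast of 2.35 Å for O5-C3 proved 0.18 Å too long. On the nitrogen side the structure shows an N1-C2 distance of 2.02 Å. The forecast of 2.05 Å for N1-C2 proved 0.03 Å too long, which counts as a hit. The path ends with an O5-C3 distance of 1.33 Å at the product end of the path and an N1-C2 distance of 1.37 Å.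

How far the electrons have moved is the remaining question, and here the bond orders are of Wiberg's kind, in the IAO basis and the charges are IAO charges, at B3LYP-D3(BJ)/def2-SVP. Along the path the bonds change in one stage. The bonds of the two partners themselves show O5-N9 with a bond order of 1.43 at the transition state, N9-N1 with a bond order of 2.12 and C3-C2 with a bond order of 2.48. Partner A has taken up 0.10 e of charge at the transition state, and partner B has given up 0.10 e of charge at the transition state. For the new bonds, the bond order of O5-C3 at the transition state, 0.26, is smaller than that of N1-C2, 0.39. Set against the whole path, O5-C3 stands at 22% of its change in bond order at the transition state and N1-C2 stands at 31% of its change in bond order. On average the two forming bonds stand at 26% of their change in bond order. The blind forecast that the transition state would be central does not hold: the transition state is early.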